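`N#Cc1ccc([N:4]=[N+:3]=[N-:8])cc1.CC(=O)[C:1]#[CH:5]`

Let us start with what stands on the board. The azide carries a phenyl ring on N4, and that ring bears a cyano group at the position opposite the azide. N3 is the central nitrogen, with the formal positive charge, and N8 is the terminal nitrogen, with the formal negative charge. On the alkyne, C1 carries the acetyl group and C5 carries a hydrogen. Written out, the step is `N#Cc1ccc([N:4]=[N+:3]=[N-:8])cc1.CC(=O)[C:1]#[CH:5]>>CC(=O)[c:1]1[n:8][n:3][n:4](-c2ccc(C#N)cc2)[cH:5]1`.

The step drawn here, read from left to right, is a 1,3-dipolar cycloaddition of an azide to an alkyne.

Reading the drawing, we see two bonds form: N4-C5 and N8-C1. The five-membered ring of the product contains C1, N8, N3, N4 and C5. The acetyl group stays on C1, and the cyano-bearing phenyl ring stays on N4.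

The saddle point and the minima on both sides were optimised at B3LYP-D3(BJ)/def2-SVP. Each of the other levels we look at today is a single point on those geometries. How high is the saddle point at each level? How far apart do those numbers lie? And what does each level give for the reaction energy?

We need a convention before the first energy: unless something else is named, an energy here is an electronic energy at B3LYP-D3(BJ)/def2-SVP in the gas phase and a barrier is counted from the separated molecules.

Let us take the shifts now and leave the barriers themselves for afterwards. We begin with a level that differs from the geometry's own in both functional and basis set: with B3LYP-D3(BJ)/def2-SVP as the reference, PBE0-D3(BJ)/def2-TZVP//B3LYP-D3(BJ)/def2-SVP gives a barrier, counted from the separated molecules, that is 2.3 kcal/mol higher, in electronic energy in the gas phase. Now we keep the basis set of the geometry and change the functional: with B3LYP-D3(BJ)/def2-SVP as the reference, ωB97X-D/def2-SVP//B3LYP-D3(BJ)/def2-SVP gives a barrier, counted from the separated molecules, that is 4.1 kcal/mol higher, in electronic energy in the gas phase. The remaining level has the functional of the one we just took, with another basis set, and we still count its shift from the geometry's own level: with B3LYP-D3(BJ)/def2-SVP as the reference, ωB97X-D/def2-TZVP//B3LYP-D3(BJ)/def2-SVP gives a barrier, counted from the separated molecules, that is 7.4 kcal/mol higher, in electronic energy in the gas phase.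

Now for the heights themselves, in the same order of levels, with the geometry's own level in front: with the saddle point and the minima on both sides kept as optimised at B3LYP-D3(BJ)/def2-SVP, the barrier in electronic energy above the separated molecules in the gas phase comes to 12.0 kcal/mol at B3LYP-D3(BJ)/def2-SVP, 14.3 kcal/mol at PBE0-D3(BJ)/def2-TZVP, 16.1 kcal/mol at ωB97X-D/def2-SVP and 19.4 kcal/mol at ωB97X-D/def2-TZVP.

That leaves the other end of the path, the ring product against the two separate reactants. For this pair of sides, the calculation gives a -76.2 kcal/mol reaction energy at B3LYP-D3(BJ)/def2-SVP in the gas phase, in electronic energy, between the separate, relaxed molecules of the two sides. The first single point on the same structures brings a -79.2 kcal/mol reaction energy at PBE0-D3(BJ)/def2-TZVP//B3LYP-D3(BJ)/def2-SVP in the gas phase, in electronic energy, between the separate, relaxed molecules of the two sides. Next comes a -82.9 kcal/mol reaction energy at ωB97X-D/def2-SVP//B3LYP-D3(BJ)/def2-SVP in the gas phase, in electronic energy, between the separate, relaxed molecules of the two sides. The closing single point gives a -75.2 kcal/mol reaction energy at ωB97X-D/def2-TZVP//B3LYP-D3(BJ)/def2-SVP in the gas phase, in electronic energy, between the separate, relaxed molecules of the two sides.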